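The question: in `O=[C:6]1[CH2:9]/[C:5](=C/OC(F)(F)F)[O:3]1>>O=[C:6]=[O:3].FC(F)(F)OC=[C:5]=[CH2:9]`, which bonds are gone and which are new on the product side, between which labelled atoms?

The step drawn here, read from left to right, is a loss of carbon dioxide from a 4-alkylidene beta-lactone to an allene.

C6 is a carbonyl carbon: it bears a doubly bonded oxygen and is joined to O3 and to C9. C9 is a methylene carbon with two hydrogens, and it links C6 to C5. C5 carries O3, C9 and an exocyclic double bond to a carbon with one hydrogen, and that carbon bears the oxygen of a trifluoromethoxy group. O3 is the ring oxygen between C5 and C6. The reactant `O=C1C/C(=C/OC(F)(F)F)O1` is a lactone whose ring has four members.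

Two molecules stand on the product side. `O=[C:6]=[O:3]` is carbon dioxide, made up of C6, O3 and the carbonyl oxygen of C6. `[CH2:9]=[C:5]=COC(F)(F)F` is an allene: C9 is its methylene end, C5 is the carbon next to it, and the third carbon of the chain is the one that bears the trifluoromethoxy group. Two bonds break: C9-C6 and O3-C5. No bond joins two atoms that were apart in the reactant. C9-C5, a single bond in the reactant, rises to a double bond. C6-O3 rises to a double bond as well.

A reaction energy is the difference between the separate, relaxed molecules of the two sides; electronic energies in the gas phase are used throughout; the two levels differ in how the energy is computed, not in the structures: the geometries are those of B3LYP-D3(BJ)/def2-SVP. From B3LYP-D3(BJ)/def2-SVP to B3LYP-D3(BJ)/def2-TZVP this step's reaction energy goes from -0.3 kcal/mol to -5.7 kcal/mol; the shift is -5.4 kcal/mol. Within the class, over 60 counted steps, the shift has a median of -6.2 kcal/mol, eight of ten from -7.3 kcal/mol to -5.8 kcal/mol; this step is among those counted and lies over that span. For a further step in this class, the reaction energy at B3LYP-D3(BJ)/def2-TZVP is estimated as the one at B3LYP-D3(BJ)/def2-SVP less 6.2 kcal/mol, with a margin of 1.1 kcal/mol, as far as that span reaches from the median; such a margin covers the move from one level to the other and says nothing of the error left at the second. For this step the rule yields -0.3 kcal/mol less 6.2 kcal/mol, that is -6.5 kcal/mol; the value computed at B3LYP-D3(BJ)/def2-TZVP is -5.7 kcal/mol; the two values lie 0.8 kcal/mol apart, inside the margin; since the margin is the span's longer side, a step beyond the end nearer the median can still lie inside it.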